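Take a look at the reaction as drawn: `CC(C)/[CH:2]=[S+:6]/[O-:1].C1CC1[CH:3]=[CH2:9]>>CC(C)[C@@H:2]1[S:6][O:1][CH2:9][C@H:3]1C1CC1`. What sits where? The dipole `CC(C)/[CH:2]=[S+:6]/[O-:1]` runs from C2 through S6 to O1, and C2 carries an isopropyl group. Its partner `[CH2:9]=[CH:3]C1CC1` is an alkene with a cyclopropyl group on C3 and a methylene end at C9. The second member replaces that alkene with `[CH2:9]=[CH:3]c1cccs1`, which has a 2-thienyl ring on C3. Everything else stays the same. Two bonds form, C2-C3 and O1-C9, so the changed group stands directly on an atom that takes a new bond.

What would you expect from the structures alone? The forecaster reasoned that a 2-thienyl ring would conjugate with the double bond. Such a ring should narrow the frontier orbital gap to the dipole in either direction of electron flow. It should also spread whatever charge or unpaired character developed at C3. The forecaster judged that a cyclopropyl ring would interact more weakly through its bent ring bonds. The forecaster expected the 2-thienyl member to have the lower barrier, and it guessed the size of the gap.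

Unless something else is named, an energy here is an electronic energy at ωB97M-V/def2-TZVP on geometries from B3LYP-D3(BJ)/def2-SVP in the gas phase, and a barrier is counted from the separated molecules. On the direction of the effect, the blind forecast that the 2-thienyl member would have the lower barrier holds: the barrier in electronic energy above the separated molecules at ωB97M-V/def2-TZVP//B3LYP-D3(BJ)/def2-SVP in the gas phase for the cyclopropyl member, 23.4 kcal/mol, is higher than that for the 2-thienyl member, 20.2 kcal/mol. The blind forecast of 2.5 kcal/mol for the gap by which the 2-thienyl member would lie below the other, both barriers taken in electronic energy above the separated molecules at ωB97M-V/def2-TZVP//B3LYP-D3(BJ)/def2-SVP in the gas phase, came out 0.7 kcal/mol too small, which counts as a hit. Going from the cyclopropyl member to the 2-thienyl member, the barrier in electronic energy above the separated molecules at ωB97M-V/def2-TZVP//B3LYP-D3(BJ)/def2-SVP in the gas phase of the 2-thienyl member lies 3.2 kcal/mol below that of the cyclopropyl member.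

Now open up the two transition states, each with a ring of five reacting atoms, and exo in both members. Before you read them, a word on terms: the charges are IAO charges and the bond orders are of Wiberg's kind, in the IAO basis, at B3LYP-D3(BJ)/def2-SVP. The changed group stands on C3. What has happened at C2-C3 and at C2? The two members are about the same in the share of its change in bond order that C2-C3 has made and the charge on C2, all at the transition state. How far has the other new bond, O1-C9, come? The share of its change in bond order that O1-C9 has made at the transition state of the 2-thienyl member, 43%, is larger than that at the transition state of the cyclopropyl member, 36%. Within the cyclopropyl member, C2-C3 and O1-C9 are about equally far along at the transition state of the cyclopropyl member.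

And what charge sits on C3 itself? The charge on C3 at the transition state of the cyclopropyl member, -0.16 e, is more positive than that at the transition state of the 2-thienyl member, -0.19 e. The other end of the alkene, C9, carries a charge of -0.19 e on C9 at the transition state of the cyclopropyl member, against a charge of -0.17 e on C9 at the transition state of the 2-thienyl member.

Where on the path do these saddle points stand? The transition state is early in both members. And where does the step end? The reaction energy in electronic energy between the separate, relaxed molecules of the two sides at ωB97M-V/def2-TZVP//B3LYP-D3(BJ)/def2-SVP in the gas phase for the 2-thienyl member, -33.1 kcal/mol, is higher than that for the cyclopropyl member, -35.2 kcal/mol. One comparison remains for you to set beside the barriers you have seen: the barrier in electronic energy above the separated molecules at B3LYP-D3(BJ)/def2-SVP in the gas phase for the 2-thienyl member, 8.3 kcal/mol, is lower than that for the cyclopropyl member, 12.2 kcal/mol.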